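Notes to self, reading the drawing of `C/[CH:5]=[CH:4]/N.C[CH:3](C)[CH3:8]>>C[C:3](C)=[CH2:8].C[CH2:5][CH2:4]N`: the amino group sits on C4 and a methyl group on C5, with the two drawn trans across C4-C5, while C3 carries two methyl groups beside C8, itself a methyl carbon. In this step two carbon-hydrogen bonds form, two carbon-hydrogen bonds break, a carbon-carbon single bond becomes a double bond and a carbon-carbon double bond becomes a single bond; the steps of its class, steps that start from two molecules, taken from a public data set and computed anew, all share this pattern of bonds between the same elements. In the steps of one class the same bonds change and the same ones share an atom; the members have at most 10 non-hydrogen atoms. So, this step. Two neutral molecules come in: isobutane and a short alkene with its amino group directly on one double-bonded carbon. C4 and C5 each hold one hydrogen as drawn. In the alkane, C3 is the tertiary carbon and holds H3, and C8 holds H8 plus two other hydrogens. The alkane gives up one hydrogen from each of two neighbouring carbons, and the alkene takes one on each of its two double-bonded carbons. C3-H3 breaks and H3-C4 forms, which puts the tertiary hydrogen on the amino-bearing carbon. C8-H8 breaks and H8-C5 forms, which puts the methyl hydrogen on the methyl-bearing carbon. C3-C8 rises to a double bond and C4-C5 drops to a single bond. At the saddle point the reacting atoms C3, H3, C4, C5, H8 and C8 form a ring of six atoms. The products are isobutene, with C8 now a methylene end on C3, and propylamine, with C4 and C5 each bearing two hydrogens. The two barriers told here count from the separated molecules; in this class two molecules meet at the saddle point; all at B3LYP-D3(BJ)/def2-SVP, geometries and harmonic frequencies too, as ideal gases at 298.15 K and 1 atm each. Three terms lead from the electronic barrier to the free energy of activation: zero-point energy, thermal enthalpy, and minus the temperature times the entropy, each as a change. +8.1 kcal/mol: that is the correction of this step, whose barrier is 48.0 kcal/mol in electronic energy and 56.1 kcal/mol in free energy. Taken alone the entropy term amounts to +11.9 kcal/mol; joining two freely moving molecules into one unit at the saddle point trades translation and rotation for vibration. 74 steps counted for the class: a median correction of +8.1 kcal/mol, four in five between +7.2 kcal/mol and +9.0 kcal/mol; this step's correction lies inside that range. To estimate a further step of this class, add 8.1 kcal/mol to its electronic barrier and expect to be within 0.9 kcal/mol, as for at least four in five counted steps. 48.0 kcal/mol plus 8.1 kcal/mol makes 56.1 kcal/mol; computed: 56.1 kcal/mol; the gap, 0.0 kcal/mol, lies inside the margin. B3LYP-D3(BJ)/def2-SVP puts this step's electronic barrier too low: on the same geometries ωB97M-V/def2-TZVP gives 56.6 kcal/mol.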